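Start with what sits on the reacting atoms. The dipole is `Br[C:3]#[N+:5][O-:4]`: C3 carries the bromine and a triple bond to N5, N5 has the formal plus charge, and O4 has the formal minus charge. The alkene is `C[C:6](c1ccccc1Cl)=[CH2:1]`: C1 is a plain methylene end, while C6 carries a methyl group and a phenyl ring with chlorine at the ortho position. So the two ends of the double bond look nothing alike, and neither do the two ends of the dipole.

There are two ways to put them together, each closing a ring of five atoms through C3, N5, O4, C1 and C6. The substituted carbon at carbon path is `Br[C:3]#[N+:5][O-:4].C[C:6](c1ccccc1Cl)=[CH2:1]>>C[C@:6]1(c2ccccc2Cl)[C:3](Br)=[N:5][O:4][CH2:1]1`. Here C3-C6 forms and O4-C1 forms, giving `C[C@@:6]1(c2ccccc2Cl)[CH2:1][O:4][N:5]=[C:3]1Br`, with C6 in the ring right next to the bromine-bearing carbon. The substituted carbon at oxygen path is `Br[C:3]#[N+:5][O-:4].C[C:6](c1ccccc1Cl)=[CH2:1]>>C[C@@:6]1(c2ccccc2Cl)[O:4][N:5]=[C:3](Br)[CH2:1]1`. Here C3-C1 forms and O4-C6 forms, giving `C[C@:6]1(c2ccccc2Cl)[CH2:1][C:3](Br)=[N:5][O:4]1`, with C6 bonded directly to the ring oxygen O4. On both paths C1-C6 drops to a single bond, and C3-N5 is drawn as a double bond in the product.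

The forecaster reasoned that the methyl group and the aryl ring on C6 would make a new carbon-carbon bond there hard to form. It reasoned that a carbon-oxygen bond at C6 would be the longer and more tolerant one. The dipole carbon, with its bromine, should prefer to approach C1. It argued that the methyl and aryl groups would push electron density toward C1. The forecaster thought that C3 would be the electrophilic end of the dipole and would pair with C1. Positive character on C6 would be well stabilized by the methyl and aryl groups, while the same character on C1 would be poorly stabilized. The forecaster judged that both arguments pointed the same way. The forecaster expected that the substituted carbon at oxygen path would have the lower barrier, and it guessed at the size of the gap as well.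

The setting, unless another is named: electronic energy, ωB97M-V/def2-TZVP//B3LYP-D3(BJ)/def2-SVP, the gas phase, with a barrier measured from the separated molecules. Now the two barriers: the blind forecast that the substituted carbon at oxygen path would have the lower barrier holds: the barrier in electronic energy above the separated molecules at ωB97M-V/def2-TZVP//B3LYP-D3(BJ)/def2-SVP in the gas phase on the substituted carbon at oxygen path, 10.3 kcal/mol, is lower than that on the substituted carbon at carbon path, 12.3 kcal/mol. The blind forecast of 5.5 kcal/mol for the gap by which the substituted carbon at oxygen path would lie below the other, both barriers taken in electronic energy above the separated molecules at ωB97M-V/def2-TZVP//B3LYP-D3(BJ)/def2-SVP in the gas phase, came out 3.5 kcal/mol too large. Written as a plain difference, the barrier in electronic energy above the separated molecules at ωB97M-V/def2-TZVP//B3LYP-D3(BJ)/def2-SVP in the gas phase of the substituted carbon at carbon path lies 2.0 kcal/mol above that of the substituted carbon at oxygen path. The substituted carbon at oxygen path is favoured over the substituted carbon at carbon path, of the paths computed.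

What do the two transition states look like? By bond order is meant the Wiberg bond order in the IAO basis, by charge the IAO charge, at B3LYP-D3(BJ)/def2-SVP. The transition state is early in both paths. Then each path on its own. On average the two forming bonds stand at 25% of their change in bond order at the transition state of the substituted carbon at carbon path. On average the two forming bonds stand at 20% of their change in bond order at the transition state of the substituted carbon at oxygen path. For the balance between the two forming bonds, the synchronicity at the transition state of the substituted carbon at oxygen path, 0.75, is smaller than that at the transition state of the substituted carbon at carbon path, 0.99.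

Which atoms carry what charge at these two structures? Start with the dipole atoms: the charge on C3 at the transition state of the substituted carbon at oxygen path, -0.12 e, and that at the transition state of the substituted carbon at carbon path, -0.13 e, are about the same. The charge on O4 at the transition state of the substituted carbon at carbon path, -0.29 e, is more positive than that at the transition state of the substituted carbon at oxygen path, -0.32 e. The alkene carbons of the substituted carbon at carbon path show C6 with a charge of 0.00 e at the transition state of the substituted carbon at carbon path and C1 with a charge of -0.24 e. On the substituted carbon at oxygen path, the alkene carbons show C6 with a charge of 0.04 e at the transition state of the substituted carbon at oxygen path and C1 with a charge of -0.29 e.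

The two products come next: the reaction energy in electronic energy between the separate, relaxed molecules of the two sides at ωB97M-V/def2-TZVP//B3LYP-D3(BJ)/def2-SVP in the gas phase on the substituted carbon at oxygen path, -59.6 kcal/mol, is lower than that on the substituted carbon at carbon path, -53.8 kcal/mol. One more pair of barriers belongs in these notes: the barrier in electronic energy above the separated molecules at B3LYP-D3(BJ)/def2-SVP in the gas phase on the substituted carbon at carbon path, 6.5 kcal/mol, is higher than that on the substituted carbon at oxygen path, 4.1 kcal/mol.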